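`c1ccc([N+:8](=[CH2:7])[O-:2])cc1.FC(F)(F)[C:3]#[CH:1]`

A phenyl ring sits on the nitrogen N8 and a trifluoromethyl group sits on the alkyne carbon C3, both right at the reacting atoms of this pair: `c1ccc([N+:8](=[CH2:7])[O-:2])cc1.FC(F)(F)[C:3]#[CH:1]>>FC(F)(F)[C:3]1=[CH:1][CH2:7][N:8](c2ccccc2)[O:2]1`. As drawn, from left to right, this step is a 1,3-dipolar cycloaddition of a nitrone to an alkyne. The left side has two molecules. One is `[CH2:7]=[N+:8]([O-:2])c1ccccc1`, whose reacting atoms are the methylene carbon C7, the nitrogen N8 and the oxygen O2. C7 carries two hydrogens and is double-bonded to N8, and N8 is single-bonded to O2. As drawn, N8 bears a formal positive charge and O2 a formal negative charge. The phenyl ring is attached to N8 through one of its ring carbons. The other molecule is `[CH:1]#[C:3]C(F)(F)F`, a terminal alkyne: a triple bond joins C1, which carries one hydrogen, to C3, which carries the trifluoromethyl group. The right side has one molecule, `FC(F)(F)[C:3]1=[CH:1][CH2:7][N:8](c2ccccc2)[O:2]1`. Two bonds are new there. C7-C1 forms between the methylene carbon and the hydrogen-bearing end of the alkyne, and O2-C3 forms between the oxygen and the carbon with the trifluoromethyl group. These two bonds close a five-membered ring of O2, C3, C1, C7 and N8. No atom leaves its partner in this step, and no bond is lost outright. C7-N8 drops to a single bond, and C1-C3 drops to a double bond. The formal charges on N8 and O2 are absent on the right. By reaction energy is meant the difference between the separate, relaxed molecules of the two sides; electronic energies in the gas phase are used throughout; both levels are run on one set of geometries, from B3LYP-D3(BJ)/def2-SVP. This step's reaction energy is -58.4 kcal/mol at B3LYP-D3(BJ)/def2-SVP and -50.1 kcal/mol at B3LYP-D3(BJ)/def2-TZVP: the reaction energy shifts by +8.3 kcal/mol. Among the 416 steps counted for this class, the median shift is +7.6 kcal/mol, with eight of ten between +6.4 kcal/mol and +8.9 kcal/mol; this step, one of those counted, lies inside that span. With a further step of this class in hand, the reaction energy at B3LYP-D3(BJ)/def2-TZVP is estimated as the one at B3LYP-D3(BJ)/def2-SVP plus 7.6 kcal/mol; the margin is 1.3 kcal/mol, as far as that span reaches from the median; the margin is on the shift between the two levels alone, not on how accurate either level is. On this step: -58.4 kcal/mol plus 7.6 kcal/mol gives -50.8 kcal/mol; the calculation at B3LYP-D3(BJ)/def2-TZVP has -50.1 kcal/mol, 0.7 kcal/mol away, inside the margin.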